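How far apart do two kinds of calculation put the barrier of this step, and what can I allow for on a next step like it?

Take it from the drawing, where the groups around the sulfur and on the ring stand in view: `CCC(=O)[C:10]1=[CH:6][CH2:9][S:7](=O)(=O)[CH2:5][CH:3]=[CH:4]1>>CCC(=O)/[C:10]([CH:6]=[CH2:9])=[CH:4]/[CH:3]=[CH2:5].O=[S:7]=O`. The step drawn here, read from left to right, is a cheletropic loss of sulfur dioxide from a 2,7-dihydrothiepine 1,1-dioxide to a hexa-1,3,5-triene whose middle double bond is cis along the chain. S7 carries two oxygens, each doubly bonded, and its two ring neighbours are the methylene carbons C9 and C5. Each of those methylenes is joined to a ring carbon bearing one hydrogen: C9 to C6, C5 to C3. The ring has seven members, S7, C9, C6, C10, C4, C3 and C5, with one double bond between C6 and C10 and the other between C3 and C4. C10 bears a propanoyl group, a ketone carbonyl with an ethyl end outside the ring. C9-S7 and C5-S7 break, and S7 leaves with its two oxygens as sulfur dioxide. In the carbon chain that remains, C9-C6, C10-C4 and C3-C5 each rise to a double bond, while C6-C10 and C4-C3 each drop to a single bond. C9 and C5 are now methylene ends of the open chain.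

Gas phase, electronic energies, barriers from the reactant at its lowest located minimum; the geometries come from B3LYP-D3(BJ)/def2-SVP. From M06-2X/def2-TZVP to ωB97M-V/def2-TZVP this step's barrier goes from 35.1 kcal/mol to 38.0 kcal/mol: by +2.9 kcal/mol. The class's own record, 109 steps computed alike: a median move of +2.7 kcal/mol, eight of ten from +2.5 kcal/mol to +3.0 kcal/mol: this step lies inside that span. An estimate for a next step of the class computed alike: its barrier at M06-2X/def2-TZVP and the class's median on top, 0.3 kcal/mol either way, for the barrier at ωB97M-V/def2-TZVP; eight of ten or more of the counted steps bear that out. Taken as it is, this step's barrier at M06-2X/def2-TZVP misses the one at ωB97M-V/def2-TZVP by 2.9 kcal/mol; adding the median gives 37.8 kcal/mol and leaves 0.2 kcal/mol: within the allowance. This step is itself among the 109 steps counted.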